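Which bonds change in `O=[N+]([O-])c1cccc(/[N:8]=[CH:9]/[O:5][c:1]2ccccc2)c1>>O=[N+]([O-])c1cccc([N:8]([CH:9]=[O:5])[c:1]2ccccc2)c1`, and how high is the barrier?

C1-N8 forms and C1-O5 breaks: those are the two bonds to make and to break. As drawn, from left to right, this step is a Chapman rearrangement.

Let us read the reactant from left to right. A benzene ring carries a nitro group, with a formal positive charge on its nitrogen and a formal negative charge on one of its oxygens. Meta to that group, the same ring bears N8. N8 has a single bond to this ring and a double bond to C9, and it carries no hydrogen. C9 carries one hydrogen and has a single bond to O5. O5 is bonded in turn to C1, a carbon of an unsubstituted phenyl ring. Beside O5, the neighbours of C1 are two ring carbons, and C1 bears no hydrogen. The labelled atoms thus form an open chain, C1, O5, C9, N8, with the phenyl ring at one end and the nitrophenyl ring at the other.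

Two further bonds change their order in the same step: O5-C9 rises to a double bond, and C9-N8 drops to a single bond. The nitrophenyl ring stays on N8 throughout, and the hydrogen stays on C9.

The product is a formamide, and what is new in it is the C1-N8 bond and the double bond between C9 and O5. N8 now bears both aromatic rings as well as C9, and O5 is bonded to C9 alone. C1 bears N8 where it bore O5.

Counted from the reactant at its lowest located minimum: electronic energies, gas phase, geometries from B3LYP-D3(BJ)/def2-SVP throughout. 45.1 kcal/mol at B3LYP-D3(BJ)/def2-SVP, 46.9 kcal/mol at ωB97M-V/def2-TZVP: this step's barrier moves by +1.8 kcal/mol between the two. In its class, 102 steps computed alike, the same change comes to +0.3 kcal/mol in the median and to between -0.8 kcal/mol and +1.2 kcal/mol in eight of ten: this step lies over the upper end of that span. Between B3LYP-D3(BJ)/def2-SVP and ωB97M-V/def2-TZVP the class's median move is small, +0.3 kcal/mol: on a next step of this class computed alike it is the allowance that counts: 1.1 kcal/mol around the barrier at B3LYP-D3(BJ)/def2-SVP with the median added, as in eight of ten or more of these steps. Tried on this step: 45.4 kcal/mol expected, 46.9 kcal/mol found at ωB97M-V/def2-TZVP: off by 1.5 kcal/mol, outside the allowance.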